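Question: how does the four-centre exchange between `[O:5]=[CH:3]O` and `C=[CH:2][O:9]N` run along its path, where does the transition state lie, and what does the climb cost?

The answer begins with the groups as drawn. In the acid, C3 carries a hydrogen, a hydroxyl group and the doubly bonded oxygen O5. In the other partner, C2 is the inner carbon of a vinyl group and is bonded to O9, which in turn carries an amino group. The product `C=[CH:2][O:5][CH:3](O)[O:9]N` has C3 bonded to four different neighbours: its hydrogen, the hydroxyl group, O5 and O9. To get there O9-C3 forms, C2-O5 forms and C2-O9 breaks, while C3-O5 drops to a single bond. The vinyl group therefore changes places from one oxygen to the other, and the reacting atoms C2, O9, C3 and O5 make up a ring of four atoms at the transition state.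

From the structures alone, the forecaster reasoned that O9 would act as the nucleophile, since the neighbouring amino group should push electron density onto it. It reasoned that C3 should be a fair electrophile. The attack of O9 on C3 was therefore expected to come first and to push density onto O5. Only then, the forecaster thought, would O5 reach for C2, and C2-O9 was expected to give way in that same phase. The forecaster pictured one transition state on a path in two stages, an addition and then the migration of the vinyl group. It expected the transition state to be late, since the transfer of the vinyl group should be the hardest event. The barrier was expected to be high, since the forecaster assumed a ring of four atoms with no base to help would be costly.

Now the path itself. Two conventions are needed: barriers are counted from the complex of the two partners; unless something else is named they are given in electronic energy, in the gas phase, at B3LYP-D3(BJ)/def2-SVP, and by bond order is meant the Wiberg bond order in the IAO basis. The place to look on the reactant side is the contact between O9 and C3, set beside the two bonds at C2: 24% into the stretch of the path in which the bonds change, the electronic energy at B3LYP-D3(BJ)/def2-SVP in the gas phase stands at 42.8 kcal/mol above the complex of the two partners; O9-C3 is 1.88 Å long (bond order 0.23), C2-O5 is 2.12 Å long (0.09), C2-O9 is 1.49 Å long (0.88).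

The next thing to look at is the top of the profile. There the calculation finds a barrier of 67.4 kcal/mol in electronic energy above the complex of the two partners at B3LYP-D3(BJ)/def2-SVP in the gas phase, and a single-point energy on the same geometry gives a barrier of 65.9 kcal/mol in electronic energy above the complex of the two partners at ωB97M-V/def2-TZVP//B3LYP-D3(BJ)/def2-SVP in the gas phase. On the height of the climb, the blind forecast of 55.0 kcal/mol for the barrier in electronic energy above the complex of the two partners at B3LYP-D3(BJ)/def2-SVP in the gas phase came out 12.4 kcal/mol too low. As to the place of the saddle point, the blind forecast that the transition state would be late does not hold: judged by how far the bond changes have come, the transition state is central.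

Beyond the top, the vinyl carbon C2 stands between its two oxygens, and all three lengths are worth reading again: 73% into the stretch of the path in which the bonds change, the electronic energy at B3LYP-D3(BJ)/def2-SVP in the gas phase stands at 55.7 kcal/mol above the complex of the two partners; O9-C3 is 1.52 Å long (bond order 0.78), C2-O5 is 1.63 Å long (0.77), C2-O9 is 1.89 Å long (0.25).

What remains is the sequence of the bond changes. For the two bonds at the vinyl carbon, along the path C2-O9 and C2-O5 change together. The blind forecast that O9-C3 would change before C2-O5 along the path has the numbers leaning in its favour: they put O9-C3 ahead, though not by enough on every measure for a firm call. Concerning the shape of the path as a whole, the forecast that the path would run in two stages does not hold: along the path the bonds change in one stage.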